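The frontier orbitals open the inspection of the step `O=[C:4]=[C:6](Cl)Cl.FC(F)(F)[C:2]#[C:3]C1OCCO1>>O=[C:4]1[C:6](Cl)(Cl)[C:3](C2OCCO2)=[C:2]1C(F)(F)F`, in which partner A is `O=[C:4]=[C:6](Cl)Cl`, which bears C4 and C6, and partner B is `FC(F)(F)[C:2]#[C:3]C1OCCO1`, which bears C2 and C3. The calculation places the HOMO of partner A at -6.5 eV at B3LYP-D3(BJ)/def2-SVP and the LUMO of partner A at -2.6 eV at B3LYP-D3(BJ)/def2-SVP. For the other molecule it places the HOMO of partner B at -7.8 eV at B3LYP-D3(BJ)/def2-SVP and the LUMO of partner B at -0.4 eV at B3LYP-D3(BJ)/def2-SVP.

Which filled orbital stands closer to which empty one? The gap from the HOMO of partner A to the LUMO of partner B at B3LYP-D3(BJ)/def2-SVP, 6.1 eV, is larger than the gap from the HOMO of partner B to the LUMO of partner A at B3LYP-D3(BJ)/def2-SVP, 5.2 eV.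

What has to happen to the structures? As drawn, from left to right, this step is a [2+2] cycloaddition of a ketene with an alkyne to a cyclobutenone.

Two bonds form: C6-C3 and C4-C2. The drawing fixes the pairing. C4 is the ketene carbon that carries the oxygen, and it meets C2, the alkyne carbon with the trifluoromethyl group. C6 carries two chlorine atoms, and it meets C3. C3 bears a ring of its own. That ring is five-membered, holds two oxygen atoms and stays untouched in the drawing. The product as drawn contains a four-membered carbon ring. Within it, C6-C4 drops to a single bond. C2-C3 is drawn triple in partner B and double in the product.

Do the two new bonds grow evenly on the way up, or does one of them come along further? The saddle point has 2.92 Å for C6-C3 and 1.87 Å for C4-C2 at the transition state. The product end of the path shows C6-C3 at 1.52 Å at the product end of the path and C4-C2 at 1.50 Å.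

How far has each bond come in electronic terms? Bond orders are Wiberg bond orders in the IAO basis and charges are IAO charges, at B3LYP-D3(BJ)/def2-SVP. The transition state carries a C6-C3 bond order of 0.09 at the transition state and a C4-C2 bond order of 0.41. At the transition state, C4-C2 is further along than C6-C3. In numbers, C6-C3 has covered 9% of the way to its product bond order at the transition state, and C4-C2 has covered 41% of the way to its product bond order.

And the two multiple bonds of the starting molecules? The optimised structure has a C6-C4 bond order of 1.48 and a C2-C3 bond order of 2.37.

Where between the two ends does this point lie? On average the two forming bonds stand at 25% of their change in bond order, and this is an early transition state.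

Which way has charge moved by then? Partner B has given up 0.21 e of charge at the transition state. On the ketene carbon that bears the oxygen, the path has C4 with a charge of 0.41 e at the reactant end of the path, and then C4 with a charge of 0.30 e at the transition state.

How high is the climb to this point? Unless the sentence names something else, read every energy as electronic energy at ωB97M-V/def2-TZVP on geometries from B3LYP-D3(BJ)/def2-SVP in the gas phase and every barrier as measured from the separated molecules. The calculation gives a barrier of 17.3 kcal/mol at ωB97M-V/def2-TZVP//B3LYP-D3(BJ)/def2-SVP in the gas phase, in electronic energy, above the separated molecules.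

What does it cost to bend each molecule into its shape at the saddle point? The electronic distortion energy of partner B at B3LYP-D3(BJ)/def2-SVP in the gas phase, 5.4 kcal/mol, is smaller than that of partner A, 20.7 kcal/mol. What do the two distorted partners give back through their contact? The 20.7 kcal/mol of electronic energy to distort partner A, the 5.4 kcal/mol of electronic energy to distort partner B and the electronic interaction energy of -16.0 kcal/mol between them add up to the barrier of 10.1 kcal/mol in electronic energy above the separated molecules at B3LYP-D3(BJ)/def2-SVP in the gas phase.

Where does the step end? The cyclobutenone lies at the close of the path, with a reaction energy of -58.4 kcal/mol at ωB97M-V/def2-TZVP//B3LYP-D3(BJ)/def2-SVP in the gas phase, in electronic energy, between the separate, relaxed molecules of the two sides.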